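`C[C:2](C)=[S+:5][O-:3].CC(=O)O[C:6]1=[CH:4]CCC1`

C2-C6 and O3-C4 are the bonds to be made, and no bond is to be broken outright, in the step `C[C:2](C)=[S+:5][O-:3].CC(=O)O[C:6]1=[CH:4]CCC1>>CC(=O)O[C@:6]12CCC[C@H:4]1[O:3][S:5][C:2]2(C)C`. The step drawn here, read from left to right, is a 1,3-dipolar cycloaddition of a sulfine (a thiocarbonyl oxide) to an alkene. The ring that holds the reacting double bond sits under the dipole's middle atom, and the group on that ring's reacting carbon points away from that atom. On the left stands the dipole `C[C:2](C)=[S+:5][O-:3]`: C2 carries two methyl groups and a double bond to S5, and S5, with a formal positive charge, is singly bonded to O3, which has a formal negative charge. Its partner `CC(=O)O[C:6]1=[CH:4]CCC1` is a cyclopentene. Its alkene carbon C6 bears the oxygen of an acetate ester and a ring methylene group, and its other alkene carbon, C4, bears one hydrogen and a ring methylene group. On the right stands one molecule without formal charges, `CC(=O)O[C@:6]12CCC[C@H:4]1[O:3][S:5][C:2]2(C)C`. The new bond C2-C6 joins the dipole's carbon to the ester-bearing ring carbon, and the new bond O3-C4 joins the dipole's oxygen to the hydrogen-bearing ring carbon. C2-S5 drops to a single bond, and C6-C4 drops to a single bond. The new ring runs through C2, S5, O3, C4 and C6, and it shares C6-C4 with the carbocycle. The energies are electronic, in the gas phase; a reaction energy is the difference between the separate, relaxed molecules of the two sides; only the level of the energy changes: the geometries are those of B3LYP-D3(BJ)/def2-SVP. This step's reaction energy is -39.5 kcal/mol at B3LYP-D3(BJ)/def2-SVP and -33.0 kcal/mol at ωB97M-V/def2-TZVP; the shift is +6.5 kcal/mol. Over 512 counted steps of this class, the median shift is +8.1 kcal/mol, with eight of ten between +6.5 kcal/mol and +9.6 kcal/mol; this step, not one of those counted, lies at the lower end of that span. On a further step of the class, add 8.1 kcal/mol to its reaction energy at B3LYP-D3(BJ)/def2-SVP to estimate the one at ωB97M-V/def2-TZVP; the margin is 1.6 kcal/mol, as far as that span reaches from the median; the margin is on the shift between the two levels alone, not on how accurate either level is. For this step the rule yields -39.5 kcal/mol plus 8.1 kcal/mol, that is -31.4 kcal/mol; at ωB97M-V/def2-TZVP the calculation gives -33.0 kcal/mol, 1.6 kcal/mol away, inside the margin.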